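`c1coc([C:8]([CH:9]=[CH2:4])=[O:6])c1.C1C[CH:7]=[CH:2]O1>>c1coc([C:8]2=[CH:9][CH2:4][C@H:7]3CCO[C@H:2]3[O:6]2)c1`

An enone that bears a furyl group on its carbonyl carbon meets a cyclic enol ether, and two bonds form, C4-C7 and O6-C2. Of the reacting atoms, is it the ring carbon next to the oxygen of the enol ether whose charge changes most on the way to the transition state?

As for the names of the two molecules, partner A is `[CH2:4]=[CH:9][C:8](=[O:6])c1ccco1`, which bears C4, O6, C8 and C9, and partner B is `[CH:7]1=[CH:2]OCC1`, which bears C2 and C7.

With the vinyl group and the enol ether double bond still apart, the reactant end of the path is one complex in which the two partners lie side by side.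

The IAO charges on the labelled atoms, at B3LYP-D3(BJ)/def2-SVP, in e, each at the reactant end of the path, at the transition state and at the product end: C4 -0.23, -0.19, -0.24; C9 -0.18, -0.26, -0.22; C8 0.34, 0.27, 0.18; O6 -0.45, -0.50, -0.37; C7 -0.24, -0.20, -0.13; C2 0.06, 0.17, 0.27.

C2 is the alkene carbon of the five-membered ring that is bonded to the ring oxygen. In the calculation among the labelled atoms C2 has become more positive by 0.11 e on the way to the transition state, more than any other.

The Wiberg bond orders (IAO basis, at B3LYP-D3(BJ)/def2-SVP) of the bonds that change, again at the reactant end of the path, the transition state and the product end: C4-C7 0.00, 0.47, 0.99; O6-C2 0.00, 0.19, 0.90; C9-C8 1.02, 1.28, 1.72; C4-C9 1.91, 1.42, 1.03; C8-O6 1.72, 1.49, 1.02; C7-C2 1.80, 1.38, 0.96.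

C4 is the methylene end of the vinyl group and C7 the alkene carbon of the enol ether away from its oxygen; O6 is the carbonyl oxygen. Computed for these two new bonds, of the bonds that form or break, C4-C7, which forms, has come furthest at the transition state, 47% of its change in bond order, and O6-C2, which forms, least, 21%.

The transition state has a single imaginary frequency of 456i cm-1; of the stretching of the two forming bonds in that mode C4-C7 makes up the largest share, 84%.

The reacting atoms form a ring of six atoms at the exo transition state, and to reach its shape at the transition state partner A needs 15.5 kcal/mol of electronic energy and partner B 8.1 kcal/mol at B3LYP-D3(BJ)/def2-SVP in the gas phase: the larger part of the distortion is partner A's. Beside this the calculation finds an electronic interaction energy of -12.0 kcal/mol between the two distorted partners at the transition state at B3LYP-D3(BJ)/def2-SVP in the gas phase.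

Reactant end of the path, transition state, product end: in that order, the sum of the Wiberg orders of the changing bonds that end at one atom: C2 (O6-C2 and C7-C2): 1.80, 1.57, 1.86, the transition state's the lowest of the three.

For the joining of the enone and the enol ether the computed climb is a barrier of 18.3 kcal/mol in electronic energy above the separated molecules at ωB97M-V/def2-TZVP//B3LYP-D3(BJ)/def2-SVP in the gas phase.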